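Let's stand at the board and look at what is drawn: `Cc1ccc[n:1]c1.C/C=C/[CH2:4][Cl:8]>>C/C=C/[CH2:4][n+:1]1cccc(C)c1.[Cl-:8]`. N1 sits in the ring of `Cc1ccc[n:1]c1`, its two ring neighbours are carbons, and the methyl group stands on the next carbon along. C4 is a methylene carbon, bonded to Cl8 and to a carbon of the carbon-carbon double bond, and the far carbon of that double bond carries a methyl group. On the right of the arrow N1 bears a positive charge and Cl8 stands alone as chloride, so N1-C4 forms and C4-Cl8 breaks.

As drawn, from left to right, this step is a Menshutkin-type alkylation of an azine at nitrogen by an alkyl halide.

What would one expect from these structures alone? The forecaster reasoned that the double bond next to C4 should share the positive charge building on C4 and should lower the barrier. It reasoned that chloride should be a moderate leaving group and should keep the barrier from being very small. The forecaster expected C4-Cl8 to change ahead of N1-C4, since the allyl system should be able to bear the developing charge. It expected a central transition state. It expected one continuous stage through a single transition state, with no intermediate.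

Now we walk the path from the reactant end. Energies are given in electronic energy at B3LYP-D3(BJ)/ma-def2-SVP (with p functions on hydrogen) in a conductor-like polarizable continuum model of acetonitrile, unless something else is named, and a barrier is counted from the complex of the two partners; the geometries were optimised in that medium too. Bond orders are Wiberg bond orders in the IAO basis and charges are IAO charges.

Our eyes go to C4, the carbon that both changing bonds share. 2% into the stretch of the path in which the bonds change, the electronic energy at B3LYP-D3(BJ)/ma-def2-SVP (with p functions on hydrogen) in a conductor-like polarizable continuum model of acetonitrile stands at 3.0 kcal/mol above the complex of the two partners; N1-C4 is 2.76 Å long (bond order 0.03), C4-Cl8 is 1.95 Å long (0.83).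

Where on the path does the transition state lie? The transition state comes at 37% of the stretch of the path in which the bonds change. The blind forecast that the transition state would be central does not hold: judged by how far the bond changes have come at the transition state, 38% on average (under 40% early, over 60% late), the transition state is early; the per cent of the stretch says where it lies on the way, which is another measure.

At this point we return to C4 and its two neighbours, N1 and Cl8. 37% into the stretch of the path in which the bonds change, the electronic energy at B3LYP-D3(BJ)/ma-def2-SVP (with p functions on hydrogen) in a conductor-like polarizable continuum model of acetonitrile stands at 8.4 kcal/mol above the complex of the two partners; N1-C4 is 2.40 Å long (bond order 0.19), C4-Cl8 is 2.40 Å long (0.41).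

Now the height of that crest. The calculation offers a 17.2 kcal/mol barrier in electronic energy above the complex of the two partners at ωB97M-V/def2-TZVP//B3LYP-D3(BJ)/ma-def2-SVP (with p functions on hydrogen) in a conductor-like polarizable continuum model of acetonitrile. Walking the path itself, we have an 8.4 kcal/mol barrier in electronic energy above the complex of the two partners at B3LYP-D3(BJ)/ma-def2-SVP (with p functions on hydrogen) in a conductor-like polarizable continuum model of acetonitrile. The blind forecast of 21.0 kcal/mol for the barrier in electronic energy above the complex of the two partners at B3LYP-D3(BJ)/ma-def2-SVP (with p functions on hydrogen) in a conductor-like polarizable continuum model of acetonitrile lies 12.6 kcal/mol over the calculated value.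

Do N1-C4 and C4-Cl8 change together or one after the other? The blind forecast that C4-Cl8 would change before N1-C4 along the path holds: along the path N1-C4 lags behind C4-Cl8. We mark both bonds on the board. C4-Cl8 is half changed at 33% of the stretch of the path in which the bonds change, and N1-C4 is half changed at 64% of that stretch.

And the shape of the whole path? The blind forecast that the path would run in one stage holds: the path has a single stage.

The point at 37% of the stretch of the path in which the bonds change is not the path's end: its energy stands 33.2 kcal/mol above the minimum at the product end of the path. The calculation finds a reaction energy of -24.8 kcal/mol in electronic energy between the minima at the two ends of the path at B3LYP-D3(BJ)/ma-def2-SVP (with p functions on hydrogen) in a conductor-like polarizable continuum model of acetonitrile. With the geometries unchanged, a better level, ωB97M-V/def2-TZVP, gives this step a reaction energy of -17.4 kcal/mol.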